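At the reactant end of the path, before any bond has started to change, there are two molecules, and the structures drawn at the two ends fix which atoms must become joined. The reaction as drawn is `CC[C:9](C)=[N+:3]=[N-:1].C[C:7]#[C:5]CO>>CC[C@@:9]1(C)[N:3]=[N:1][C:5](CO)=[C:7]1C`. As drawn, from left to right, this step is a 1,3-dipolar cycloaddition of a diazo compound to an alkyne.

One reactant, `CC[C:9](C)=[N+:3]=[N-:1]`, is the diazo compound. Its reacting part is a chain of three atoms, C9, N3 and N1, with a formal positive charge on N3 and a formal negative charge on N1. C9 carries no hydrogen; its two substituents are a methyl group and an ethyl group. The other reactant, `C[C:7]#[C:5]CO`, is the alkyne, and it is a primary alcohol as well. Its triple bond joins C7 and C5, and neither of these carbons carries hydrogen. C7 bears a methyl group. C5 bears a hydroxymethyl group, whose oxygen stands two bonds away from C5.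

The labels pair the ends of the two molecules. The diazo carbon C9 meets C7, the alkyne carbon with the methyl group, and C9-C7 forms. The terminal nitrogen N1 meets C5, the alkyne carbon with the hydroxymethyl group, and N1-C5 forms. These are the two new bonds of the step, and both form in the same step. Nothing between the reacting atoms breaks. C9-N3 drops to a single bond, and C7-C5 drops to a double bond. N3 and N1 are joined by a double bond in both drawings, and the formal charges are absent from the product. At the saddle point the reacting atoms form a ring of five atoms: C9, N3, N1, C5 and C7.

The product, `CC[C@@:9]1(C)[N:3]=[N:1][C:5](CO)=[C:7]1C`, has a five-membered ring of three carbons and two nitrogens, with one carbon-carbon and one nitrogen-nitrogen double bond. C9 is a ring carbon with four single bonds, to N3, C7, the methyl group and the ethyl group. These are four different groups, and the product is drawn with one configuration at C9. C7 and C5 are the ends of the ring's carbon-carbon double bond and still bear their methyl and hydroxymethyl groups. Those substituents stay intact: every bond that changes lies among the five labelled atoms.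

A bond's progress is the share made of its change in Wiberg bond order from end to end of the path; the energies, electronic, in the gas phase, at B3LYP-D3(BJ)/def2-SVP, count from the complex of the two partners. The step has a barrier of 19.4 kcal/mol and a reaction energy of -47.6 kcal/mol. The saddle point has C9-C7 at 2.29 Å (bond order 0.28) and N1-C5 at 2.33 Å (bond order 0.24). At the saddle point the two forming bonds have come 25% of their way on the mean; its class, 233 steps computed alike, has a median of 27%, with eight of ten from 23% to 30%: this step lies inside that span. Of these steps the half with a reaction energy of -44.0 kcal/mol or under has its saddle points at a median of 25%, the other half at 28%: in this class the bonds have come less far at the saddle points of the more downhill steps; this step is of the more downhill half. Three classes computed alike, in the order of their median reaction energies, each with that median and with the median of how far the bonds have come at its saddle points: this step's class, 233 steps: -44.0 kcal/mol, 27%; a 1,3-dipolar cycloaddition of a diazo compound to an alkene, 657 steps: -23.3 kcal/mol, 34%; a retro-hetero-Diels-Alder loss of carbon dioxide from a 3,6-dihydro-2-pyranone to a diene, 409 steps: -0.4 kcal/mol, 53%. In this step's class the bonds have come within 4 points of the class's median in eight of ten or more of the steps: so much to allow for on a next step of the class; less far the more downhill that next step is. B3LYP-D3(BJ)/def2-SVP puts this step's reaction energy too high: on the same geometries ωB97M-V/def2-TZVP gives -55.3 kcal/mol. At ωB97M-V/def2-TZVP the median reaction energy for this step's class would be about -49 kcal/mol in place of -44.0 kcal/mol. At ωB97M-V/def2-TZVP the median reaction energy for the 1,3-dipolar cycloaddition of a diazo compound to an alkene would be about -31 kcal/mol in place of -23.3 kcal/mol.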